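The bonds to be made and broken are read from the labelled reaction `CC1OC(=O)[N+:4](C)=[C-:8]1.[CH4:3]>>CC1OC(=O)[N:4](C)[CH:8]1[CH3:3]`. Its class: steps of two public data sets, computed anew, in which bonds between the same elements form, break and change their order in the same pattern. C8-H3 and C8-C3 form, C3-H3 breaks, and C8-N4 drops to a single bond. One reactant, `CC1[C-:8]=[N+:4](C)C(=O)O1`, is a five-membered ring built from C8, N4, a carbonyl carbon, a ring oxygen and a saturated carbon that bears a methyl group and a hydrogen. N4 carries a methyl group and a formal positive charge, and it is joined to C8 by a double bond and to the carbonyl carbon by a single bond. C8 carries the formal negative charge; its two neighbours are N4 and the saturated ring carbon, and it bears no hydrogen. The carbonyl carbon stands between N4 and the ring oxygen, so the ring holds a cyclic carbamate. The other reactant, `[CH4:3]`, is methane: C3 bears four hydrogens, and H3 is the one that passes to C8. Both new bonds end at C8, and the two atoms that reach it are the two ends of C3-H3, so this ring carbon is inserted into a carbon-hydrogen bond of methane. At the saddle point C8, C3 and H3 form a three-membered ring, and C8-N4 lies outside it. In the product, `CC1OC(=O)[N:4](C)[CH:8]1[CH3:3]`, the five-membered ring is kept; C8 now bears the former H3 and a methyl group built on C3, beside N4 and the saturated ring carbon, and neither C8 nor N4 carries a formal charge. Geometries from B3LYP-D3(BJ)/def2-SVP; on them electronic energies in the gas phase, barriers from the separated molecules. +1.4 kcal/mol: by so much this step's barrier moves from M06-2X/def2-TZVP, 34.1 kcal/mol, to ωB97M-V/def2-TZVP, 35.5 kcal/mol. Of its class 48 steps are computed alike: for them that move has a median of +1.0 kcal/mol, and eight of ten lie between +0.1 kcal/mol and +1.9 kcal/mol: this step lies inside that span. For a next step of this class computed alike: add the class's median to the barrier at M06-2X/def2-TZVP and allow for 0.9 kcal/mol: in eight of ten or more of these steps the sum lay that near the barrier at ωB97M-V/def2-TZVP. For this step too the sum came within the allowance: 35.1 kcal/mol, 0.4 kcal/mol from its barrier at ωB97M-V/def2-TZVP; taken as it is, the barrier at M06-2X/def2-TZVP misses that at ωB97M-V/def2-TZVP by 1.4 kcal/mol; this step is one of the 48 steps counted.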